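What a forecaster had in hand for this step was the drawing, the list of bonds that change, the level and the medium; what it lacked was every number of the calculation. The drawing is `CCC(=O)c1cc[n:3]cc1.C[C:4](=[O:8])[O:7][OH:1]>>CCC(=O)c1cc[n+:3]([O-:1])cc1.C[C:4]([OH:8])=[O:7]`. As drawn, from left to right, this step is an oxidation of a pyridine at nitrogen to its N-oxide by a peracid. Partner A is `CCC(=O)c1cc[n:3]cc1`, which bears N3, and partner B is `C[C:4](=[O:8])[O:7][OH:1]`, which bears O1, H1, C4, O7 and O8.

In partner A a six-membered ring holds N3, and a propanoyl group stands on the ring carbon opposite it. In partner B the chain runs from H1 over O1 and O7 to C4, and C4 carries a methyl group and a double bond to O8. O1 is thus the outer oxygen of the peroxide unit. As drawn, N3-O1 and H1-O8 form, while O1-H1 and O1-O7 break. In the drawn product C4-O8 has dropped to a single bond and O7-C4 has risen to a double bond. O1 has to pass from partner B to N3 in this step, and H1 has to pass to O8 within partner B.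

The forecaster pictured the lone pair of N3 attacking O1 along the axis of the O1-O7 bond. It reasoned that O1-O7 would break heterolytically as H1 slid across to O8. The forecaster argued that the leaving group would then depart as the neutral acid and would never carry a full negative charge. It thought that this shuttle of the proton would keep down the cost of cleaving the peroxide bond. The forecaster also reasoned that the propanoyl group would pull density from the lone pair and would add somewhat to the barrier. The forecaster assumed that H1 would already stand close to O8 in the peracid. At the transition state O1-O7 should be stretched beyond its normal length and should still be unbroken. H1 should still stand closer to O1 than to O8. From these points the forecaster reasoned its way to a figure for the barrier and to a length for each of these two bonds. The forecaster concluded that the transition state would be central.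

The first length to look at belongs to the peroxide unit. In the calculation this bond runs from an O1-O7 distance of 1.43 Å at the reactant end of the path to an O1-O7 distance of 1.89 Å at the transition state. The forecast of 1.86 Å for O1-O7 turned out 0.03 Å too short, which counts as a hit. The proton is the next thing to place. Its bond to the outer oxygen shows an O1-H1 distance of 1.01 Å at the reactant end of the path and then an O1-H1 distance of 1.02 Å at the transition state. Across the gap to the carbonyl oxygen stands an H1-O8 distance of 1.57 Å. The forecast of 1.45 Å for H1-O8 turned out 0.12 Å too short. For the bond at the ring nitrogen, the optimised structures have an N3-O1 distance of 1.80 Å, and then an N3-O1 distance of 1.28 Å at the product end of the path.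

Lengths alone leave open how each bond stands in terms of bonding. Charges are IAO charges and bond orders are Wiberg bond orders in the IAO basis, at B3LYP-D3(BJ)/def2-SVP. The bond order of O1-O7 at the transition state, 0.45, is smaller than that of O1-H1, 0.68. The bond order of N3-O1 at the transition state, 0.50, is larger than that of H1-O8, 0.18. Within the carboxyl part of partner B the transition state has O7-C4 with a bond order of 1.38 at the transition state and C4-O8 with a bond order of 1.52. How far has each of the four drawn bonds come? O1-O7 has made 54% of its change in bond order, and N3-O1 has made 37% of its change in bond order. H1-O8 has made 25% of its change in bond order, and O1-H1 has made 4% of its change in bond order. On average the four forming and breaking bonds stand at 30% of their change in bond order, with a synchronicity of 0.66 at the transition state. The blind forecast that the transition state would be central does not hold: this is an early transition state. Along the reaction coordinate, along the path O1-O7 changes before O1-H1, and along the path N3-O1 changes before O1-H1. Along the path the bonds change in one stage.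

The electrons are the next question. Between the frontier orbitals, the gap from the HOMO of partner B to the LUMO of partner A at B3LYP-D3(BJ)/def2-SVP, 5.6 eV, is smaller than the gap from the HOMO of partner A to the LUMO of partner B at B3LYP-D3(BJ)/def2-SVP, 6.7 eV. At the saddle point the charge count reads as follows for each partner in turn: partner A has given up 0.43 e of charge at the transition state, and partner B has taken up 0.43 e of charge at the transition state.

Energies come last. Unless something else is named, barriers are counted from the complex of the two partners and given in electronic energy, in the gas phase, at ωB97M-V/def2-TZVP//B3LYP-D3(BJ)/def2-SVP. What does each partner pay to take up its shape at the saddle point? The electronic distortion energy of partner A at B3LYP-D3(BJ)/def2-SVP in the gas phase, 2.8 kcal/mol, is smaller than that of partner B, 32.9 kcal/mol. Against this cost stands an electronic interaction energy of -20.8 kcal/mol between the two distorted partners at the transition state at B3LYP-D3(BJ)/def2-SVP in the gas phase. The step as a whole has a -28.0 kcal/mol reaction energy at ωB97M-V/def2-TZVP//B3LYP-D3(BJ)/def2-SVP in the gas phase, in electronic energy, between the minima at the two ends of the path. The climb comes out as a barrier of 15.0 kcal/mol at B3LYP-D3(BJ)/def2-SVP in the gas phase, in electronic energy, above the separated molecules. From the complex, the calculation gives a barrier of 32.2 kcal/mol at ωB97M-V/def2-TZVP//B3LYP-D3(BJ)/def2-SVP in the gas phase, in electronic energy, above the complex of the two partners. The blind forecast of 17.5 kcal/mol for the barrier in electronic energy above the complex of the two partners at ωB97M-V/def2-TZVP//B3LYP-D3(BJ)/def2-SVP in the gas phase turned out 14.7 kcal/mol too low.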